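`Cc1cc(C)c[n:2]c1.[CH2:6]1[O:7][O:9]1`

Let's begin with what sits around the reacting atoms. N2 is a ring nitrogen with nothing on it beyond the ring. Both ring carbons next to it carry only hydrogen, and the two methyl groups sit on the ring carbons one step further round. Its partner is a three-membered ring of C6, O7 and O9, with C6 as a methylene end. We write the reaction on the board as drawn: `Cc1cc(C)c[n:2]c1.[CH2:6]1[O:7][O:9]1>>Cc1cc(C)c[n+:2]([O-:7])c1.[CH2:6]=[O:9]`. As drawn, from left to right, this step is an oxidation of a pyridine at nitrogen to its N-oxide by a dioxirane. Reading the two sides against each other, we see that N2-O7 forms, O7-O9 breaks and O7-C6 breaks. O9 stays on C6, and O9-C6 rises to a double bond.

From the structures one would expect the lone pair of N2 to attack O7 along the line of O7-O9. The forecaster reasoned that O7-C6 had no reason to break until nitrogen had captured O7. The forecaster expected N2-O7 to lead and O7-C6 to trail beyond the transition state. That would make one transition state with two stages and a downhill second stage. The forecaster reasoned that the step would release a great deal of energy, and it expected an early saddle point from that. The forecaster also guessed a figure for the barrier above the complex.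

Now we turn to the calculation. Here the level is B3LYP-D3(BJ)/def2-SVP in the gas phase, energies are told in electronic energy and a barrier is measured from the complex of the two partners, save where something else is named. Bond orders are Wiberg bond orders in the IAO basis. We put our finger on N2 and O7: the point at 2% of the stretch of the path in which the bonds change has an electronic energy at B3LYP-D3(BJ)/def2-SVP in the gas phase of 7.8 kcal/mol above the complex of the two partners, with 2.22 Å for N2-O7 (bond order 0.10), 1.56 Å for O7-O9 (0.87), 1.37 Å for O7-C6 (0.97).

Where does the transition state lie? 40% of the stretch of the path in which the bonds change lies before the transition state. On the position of the saddle point in terms of the bonds, the blind forecast that the transition state would be early holds: the three forming and breaking bonds have made 36% of their change in bond order at the transition state, on average: by that measure (under 40% early, over 60% late) it is early; where it lies on the way, in per cent of the stretch, is another measure.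

How high is that saddle point? The climb comes out as a 24.0 kcal/mol barrier at ωB97M-V/def2-TZVP//B3LYP-D3(BJ)/def2-SVP in the gas phase, in electronic energy, above the complex of the two partners, with a 15.3 kcal/mol barrier at B3LYP-D3(BJ)/def2-SVP in the gas phase, in electronic energy, above the complex of the two partners beside it. The blind forecast of 14.0 kcal/mol for the barrier in electronic energy above the complex of the two partners at B3LYP-D3(BJ)/def2-SVP in the gas phase came out 1.3 kcal/mol too low, which counts as a hit.

Do the bonds change together or one after the other? Along the path O7-C6 lags behind O7-O9. In figures, O7-O9 has made half of its change by 37% of the stretch of the path in which the bonds change, and O7-C6 has made half of its change by 63% of that stretch. For N2-O7 and O7-C6, the blind forecast that N2-O7 would change before O7-C6 along the path has the numbers leaning for it: the bond orders at the later point given below put N2-O7 ahead, though the lead is not enough on every measure for a firm call. The forecast that the path would run in two stages does not hold: along the path the bonds change in one stage.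

Now to O7-C6: the point at 73% of the stretch of the path in which the bonds change has an electronic energy at B3LYP-D3(BJ)/def2-SVP in the gas phase of 12.8 kcal/mol below the complex of the two partners, with 1.35 Å for N2-O7 (bond order 1.12), 2.31 Å for O7-O9 (0.09), 1.78 Å for O7-C6 (0.35). The path goes on beyond the point at 73% of that stretch: the energy there is still 20.5 kcal/mol above the minimum at the product end of the path. For the whole step the calculation gives a reaction energy of -33.3 kcal/mol at B3LYP-D3(BJ)/def2-SVP in the gas phase, in electronic energy, between the minima at the two ends of the path.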